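A chlorine atom and an isopropoxymethyl group sit on the reacting carbon of the ring, as the reaction shows: `CC(C)OC[C@@:9]1([Cl:4])[N:3]=[N:8]1>>CC(C)OC[C:9][Cl:4].[N:3]#[N:8]`. As drawn, from left to right, this step is a loss of dinitrogen from a diazirine to a carbene. On the left stands one molecule, `CC(C)OC[C:9]1([Cl:4])[N:3]=[N:8]1`, with a three-membered ring of C9, N3 and N8. C9 carries Cl4 and a methylene carbon, and that methylene carbon is bonded to the oxygen of the isopropyl ether. N3 and N8 carry no substituents. On the right stand two molecules. One is the carbene `CC(C)OC[C:9][Cl:4]`, in which C9 has two neighbours, Cl4 and the methylene carbon. The other is dinitrogen, `[N:3]#[N:8]`, made up of N3 and N8. C9-N3 and C9-N8 break, and the ring is gone on the product side. That side has no bond between atoms that are unbonded in the reactant. N3-N8, drawn double in the ring, is drawn triple in dinitrogen. The geometries come from B3LYP-D3(BJ)/def2-SVP and stay the same at both levels; all energies are electronic energies in the gas phase; a reaction energy is the difference between the separate, relaxed molecules of the two sides. This step's reaction energy reads 13.5 kcal/mol at B3LYP-D3(BJ)/def2-SVP and 7.4 kcal/mol at ωB97M-V/def2-TZVP, a shift of -6.1 kcal/mol. Among the 107 steps counted for this class, the median shift is -6.2 kcal/mol, with eight of ten between -6.8 kcal/mol and -5.3 kcal/mol; among those counted, this step lies inside that span. For a further step in this class, the estimate of the reaction energy at ωB97M-V/def2-TZVP is the value at B3LYP-D3(BJ)/def2-SVP less 6.2 kcal/mol, with a margin of 0.9 kcal/mol (how far the span above reaches from its median); it is the shift's spread that the margin measures: how near either level comes to the true value is another matter. For this step the rule yields 13.5 kcal/mol less 6.2 kcal/mol, that is 7.3 kcal/mol; the calculation at ωB97M-V/def2-TZVP has 7.4 kcal/mol, 0.1 kcal/mol away, inside the margin.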